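What do the drawn structures say before any energy is asked for? The diene `Br/[CH:2]=[CH:1]/[CH:3]=[CH2:5]` is a chain of four carbons, C2, C1, C3 and C5. C2 bears the bromine, and C5 is an unsubstituted methylene end. The partner `O=C1C=CC(=O)[CH:7]=[C:9]1Cl` is a ring of six carbons with two carbonyl groups. Its reacting pair is C7 and C9. C9 bears the chlorine, C7 a hydrogen, and each of the two is joined to one carbonyl carbon.

The product `O=C1C=CC(=O)[C@@H:7]2[CH2:5][CH:3]=[CH:1][C@H:2](Br)[C@:9]12Cl` tells which bonds must change. C5-C7 forms and C2-C9 forms, so the carbon with bromine becomes the neighbour of the carbon with chlorine. C3-C1 rises to a double bond. C5-C3 drops to a single bond, C1-C2 drops to a single bond, and C7-C9 drops to a single bond. At the saddle point the reacting atoms form a ring of six atoms, and its shape is endo.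

The saddle point and the minima on both sides were optimised at B3LYP-D3(BJ)/def2-SVP; every other level here is a single point on those geometries. How high is the barrier, and how much does the answer depend on the level that is asked? A convention is needed before any number: energies are given in electronic energy at B3LYP-D3(BJ)/def2-SVP in the gas phase, unless something else is named, and a barrier is counted from the separated molecules.

At the geometry's own level the calculation finds a barrier in electronic energy above the separated molecules at B3LYP-D3(BJ)/def2-SVP in the gas phase that comes to 6.1 kcal/mol. Beside it stands a -42.5 kcal/mol reaction energy in electronic energy between the separate, relaxed molecules of the two sides at B3LYP-D3(BJ)/def2-SVP in the gas phase.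

What does the level that keeps the name of this functional give? The single points yield a barrier in electronic energy above the separated molecules at B3LYP/6-31G(d)//B3LYP-D3(BJ)/def2-SVP in the gas phase that comes to 20.8 kcal/mol. As for the shift, set against B3LYP-D3(BJ)/def2-SVP, B3LYP/6-31G(d)//B3LYP-D3(BJ)/def2-SVP raises the barrier, counted from the separated molecules, by 14.7 kcal/mol, both in electronic energy in the gas phase. For the reaction itself this level has a -26.5 kcal/mol reaction energy in electronic energy between the separate, relaxed molecules of the two sides at B3LYP/6-31G(d)//B3LYP-D3(BJ)/def2-SVP in the gas phase.

What remains is the level with another functional and the basis set of the geometry. Its answer for the climb is a barrier in electronic energy above the separated molecules at PBE0-D3(BJ)/def2-SVP//B3LYP-D3(BJ)/def2-SVP in the gas phase that comes to 3.8 kcal/mol. The reaction comes out with a -51.4 kcal/mol reaction energy in electronic energy between the separate, relaxed molecules of the two sides at PBE0-D3(BJ)/def2-SVP//B3LYP-D3(BJ)/def2-SVP in the gas phase. As for the shift here, set against B3LYP-D3(BJ)/def2-SVP, PBE0-D3(BJ)/def2-SVP//B3LYP-D3(BJ)/def2-SVP lowers the barrier, counted from the separated molecules, by 2.3 kcal/mol, both in electronic energy in the gas phase. Outside that comparison, ωB97M-V/def2-TZVP, which benchmarks usually find more accurate, gives this step a barrier of 14.4 kcal/mol and a reaction energy of -42.7 kcal/mol on the same geometries.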